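`C[C:2](C)=[S+:7][O-:1].c1coc([C:9]2=[CH:5]CCC2)n1`

Two methyl groups sit on C2 of `C[C:2](C)=[S+:7][O-:1]`, and an oxazole ring sits on C9 of `c1coc([C:9]2=[CH:5]CCC2)n1`, joined through the ring carbon that lies between the oxazole oxygen and the oxazole nitrogen; the product side holds `C[C:2]1(C)[S:7][O:1][C@@:9]2(c3ncco3)CCC[C@@H:5]12`. As drawn, from left to right, this step is a 1,3-dipolar cycloaddition of a sulfine (a thiocarbonyl oxide) to an alkene. The sulfine is a chain of three atoms, C2, S7 and O1, drawn with a double bond between C2 and S7, a formal positive charge on S7 and a formal negative charge on O1. The alkene is a cyclopentene whose double bond is C5-C9; C5 carries one hydrogen, and C9 carries the oxazole ring and a ring methylene group. Two bonds form, C2-C5 and O1-C9, one at each end of the three-atom chain. The oxygen end of the chain is thereby bonded to the carbon bearing the oxazole ring, and the dimethyl-substituted carbon end to the carbon bearing the hydrogen. C2-S7 drops to a single bond, and C5-C9 drops to a single bond. The product is drawn with no formal charges, and S7 is now bonded to C2 and O1 alone. The new five-membered ring runs through C2, S7, O1, C9 and C5, with sulfur and oxygen as neighbours, and it is fused to the carbocycle, now a cyclopentane, along C5-C9. The product is drawn with a defined configuration at both C5 and C9. A reaction energy is the difference between the separate, relaxed molecules of the two sides; the comparison is of electronic energies in the gas phase; both levels are run on one set of geometries, from B3LYP-D3(BJ)/def2-SVP. From B3LYP-D3(BJ)/def2-SVP to ωB97M-V/def2-TZVP this step's reaction energy goes from -35.5 kcal/mol to -30.5 kcal/mol, a shift of +5.0 kcal/mol. In this class, with 512 steps counted, the median shift is +8.1 kcal/mol and eight of ten fall between +6.5 kcal/mol and +9.6 kcal/mol; this step, not one of those counted, lies under that span. For a further step in this class, add 8.1 kcal/mol to the value at B3LYP-D3(BJ)/def2-SVP, and the result estimates its reaction energy at ωB97M-V/def2-TZVP, usually to within 1.6 kcal/mol (how far the span above reaches from its median); what the margin covers is the shift's spread among the counted steps, not the error of either level. On this step: -35.5 kcal/mol plus 8.1 kcal/mol gives -27.4 kcal/mol; the calculation at ωB97M-V/def2-TZVP has -30.5 kcal/mol, a gap of 3.1 kcal/mol, outside the margin.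

How often such an estimate holds was counted on some computed cases of the class; for further cases it may hold less often.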